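The bonds at stake in `C/[N:8]=[C:2](\c1ccc(-c2ncco2)cc1)[N:5]=[N+:3]=[N-:7]>>C[n:8]1[c:2](-c2ccc(-c3ncco3)cc2)[n:5][n:3][n:7]1` are N8-N7, C2-N5, N8-C2 and N3-N7. N8-N7 is the one new bond, and it closes a five-membered ring of four nitrogens and one carbon. None of the other three breaks: each stays in place and changes its order, C2-N5 gaining double-bond character while N8-C2 and N3-N7 give up part of theirs. On the left, N8 carries the methyl group and is double-bonded to C2, and C2 also holds the aryl group and N5. From N5 runs a chain of three nitrogens, with a formal positive charge on N3 and a formal negative charge on N7. The aryl group, with its second five-membered ring of oxygen, nitrogen and three carbons, appears in none of the bonds that change.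

The step drawn here, read from left to right, is an azide-tetrazole ring closure.

The saddle point and the minima on both sides were optimised at B3LYP-D3(BJ)/def2-SVP, in the gas phase. Every other level discussed here is a single point on those geometries. Two questions are open. How high is the barrier at the level of the optimisation, and how far does that number differ at the other levels? As a convention for what follows, barriers are counted from the reactant at its lowest located minimum; unless something else is named they are given in electronic energy, in the gas phase, at B3LYP-D3(BJ)/def2-SVP. The level of the optimisation itself places the saddle point at a barrier of 13.0 kcal/mol in electronic energy above the reactant at its lowest located minimum at B3LYP-D3(BJ)/def2-SVP in the gas phase.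

The first single point keeps the basis set and leaves out the dispersion term, and it comes to a barrier of 13.6 kcal/mol in electronic energy above the reactant at its lowest located minimum at B3LYP/def2-SVP//B3LYP-D3(BJ)/def2-SVP in the gas phase. The next uses another functional and another basis set, and here the calculation arrives at a barrier of 13.9 kcal/mol in electronic energy above the reactant at its lowest located minimum at ωB97M-V/def2-TZVP//B3LYP-D3(BJ)/def2-SVP in the gas phase. The last, with a third functional on that basis set, yields a barrier of 15.2 kcal/mol in electronic energy above the reactant at its lowest located minimum at ωB97X-D/def2-TZVP//B3LYP-D3(BJ)/def2-SVP in the gas phase.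

What of the two ends of the step? The level of the optimisation assigns a reaction energy of -18.2 kcal/mol in electronic energy between the separate, relaxed molecules of the two sides at B3LYP-D3(BJ)/def2-SVP in the gas phase. The first single point assigns a reaction energy of -17.9 kcal/mol in electronic energy between the separate, relaxed molecules of the two sides at B3LYP/def2-SVP//B3LYP-D3(BJ)/def2-SVP in the gas phase. For the second, the figure is a reaction energy of -23.4 kcal/mol in electronic energy between the separate, relaxed molecules of the two sides at ωB97M-V/def2-TZVP//B3LYP-D3(BJ)/def2-SVP in the gas phase. The third comes to a reaction energy of -22.0 kcal/mol in electronic energy between the separate, relaxed molecules of the two sides at ωB97X-D/def2-TZVP//B3LYP-D3(BJ)/def2-SVP in the gas phase.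

How large, then, is each difference for this one saddle point? The dispersion term comes up for account here: at B3LYP-D3(BJ)/def2-SVP, in electronic energy, the D3(BJ) dispersion term moves the barrier, counted from the reactant at its lowest located minimum, by 0.6 kcal/mol, which counts as about the same. Turning to the second single point, going from B3LYP-D3(BJ)/def2-SVP to ωB97M-V/def2-TZVP//B3LYP-D3(BJ)/def2-SVP, in electronic energy in the gas phase, moves the barrier, counted from the reactant at its lowest located minimum, by 0.9 kcal/mol, which counts as about the same. For the third, going from B3LYP-D3(BJ)/def2-SVP to ωB97X-D/def2-TZVP//B3LYP-D3(BJ)/def2-SVP, in electronic energy in the gas phase, raises the barrier, counted from the reactant at its lowest located minimum, by 2.2 kcal/mol.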